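`Fc1cccc(/[CH:3]=[CH:4]\[CH2:1][O:6][CH:2]=[CH2:7])c1>>Fc1cccc([C@H:3]([CH2:7][CH:2]=[O:6])[CH:4]=[CH2:1])c1`

`N#CC/[CH:3]=[CH:4]\[CH2:1][O:6][CH:2]=[CH2:7]>>N#CC[C@@H:3]([CH2:7][CH:2]=[O:6])[CH:4]=[CH2:1]`

Taken from left to right as drawn, the one reaction is a Claisen-type [3,3]-sigmatropic rearrangement of an allyl vinyl or allyl aryl ether, sulfide or amine and so is the other.

One group separates these two starting materials: what hangs on C3, a 3-fluorophenyl ring in the 3-fluorophenyl member and a cyanomethyl chain in the cyanomethyl member. On the left-hand side of each reaction stands an open-chain ether. O6 carries a vinyl unit, C2 double-bonded to C7, and a methylene, C1, which is joined to C4, itself double-bonded to C3. On the right-hand side stands an aldehyde that also carries a terminal alkene: C2 is the aldehyde carbon, C7 is the methylene next to it, and C4 and C1 make up a vinyl group on C3. In both reactions the right-hand side has a new carbon-carbon bond, C7-C3, and the O6-C1 bond is lost. C2-O6 rises to a double bond, and so does C1-C4. C7-C2 drops to a single bond, and so does C4-C3. The changed group sits directly on C3, an atom whose bonds change, on both sides: on an alkene carbon on the left, and on the right on a carbon holding C7, C4 and a hydrogen. In the 3-fluorophenyl member a ring carbon is bonded to C3, and the fluorine stands further off, at the meta position of that ring. In the cyanomethyl member a methylene is bonded to C3, and the cyano group stands further off, on that methylene.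

Only the medium changes; the reaction energies stay electronic and at B3LYP-D3(BJ)/def2-SVP; right-hand side less left-hand side, taken between the reactant and the product, each at its lowest located minimum: that is either member's reaction energy; reactants and products keep their gas-phase structures, and the solvent model is applied to these in a single-point calculation; two reaction energies within 1.0 kcal/mol of each other are too close to call; otherwise the more negative one is named as the lower.

In the gas phase the reaction energy of the 3-fluorophenyl member is -13.9 kcal/mol and that of the cyanomethyl member -19.4 kcal/mol: a difference of 5.5 kcal/mol, and the cyanomethyl member lies lower.

Taken in a conductor-like polarizable continuum model of toluene, the reaction energy is -14.5 kcal/mol in the 3-fluorophenyl member's case and -19.7 kcal/mol in the cyanomethyl member's; the cyanomethyl member's reaction energy is the lower of the two, by 5.2 kcal/mol.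

On paper, the cyanomethyl member's reaction forwards and the 3-fluorophenyl member's backwards add up to an exchange, whose energy is the cyanomethyl member's reaction energy less the 3-fluorophenyl member's.

As the medium changes, the 3-fluorophenyl member's reaction energy shifts by -0.6 kcal/mol, the cyanomethyl member's by -0.3 kcal/mol; with its sign, the difference is -5.5 kcal/mol before and -5.2 kcal/mol after the change, 0.3 kcal/mol apart.

For this class the count runs over 1,477 pairs, which draw on 1,515 reactions: 0.3 kcal/mol is the median size of a difference's change, 0.6 kcal/mol that of a reaction energy's shift; in eight pairs out of ten the change is 0.6 kcal/mol or less; a lower member is named in the gas phase in 1,083 pairs; in the conductor-like model of toluene that member stays lower in 1,015, gives way in none, and the call is too close in 68; this pair was itself counted.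

Looking ahead to the next pair of this class, estimate the difference in the conductor-like model of toluene by the one in the gas phase; eight times out of ten the two lie within 0.6 kcal/mol; the lower member stays the lower in 1,015 of 1,083 pairs that can be ranked; one reaction energy alone shifts by 0.6 kcal/mol in the median, at least double the 0.3 kcal/mol of a difference; the 0.6 kcal/mol reflects how the differences scatter, not how accurate the continuum model is.

This pair: a change of 0.3 kcal/mol in the difference, within the 0.6 kcal/mol that covers eight pairs in ten; the ranking is the same both times: the cyanomethyl member lies lower in the gas phase and in the conductor-like model of toluene.

How often such an estimate holds was counted on some computed cases of the class; for further cases it may hold less often.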